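I start with the drawing: `C[Si](C)(C)OC[C:5]#[CH:6].C[S:1][OH:8]>>C[Si](C)(C)OC/[CH:5]=[CH:6]/[S@@:1](C)=[O:8]`. C5 is the inner alkyne carbon, and it carries a methylene group with the silyl ether oxygen on it. C6 is the terminal alkyne carbon, and it carries one hydrogen. S1 carries a methyl group and O8. H8 sits on O8. Partner A is `[CH:6]#[C:5]CO[Si](C)(C)C`, which bears C5 and C6, and partner B is `C[S:1][OH:8]`, which bears S1, H8 and O8.

Now I list what has to change. C5-H8 forms. C6-S1 forms. O8-H8 breaks. That is two new bonds and one broken bond. C5-C6 is triple on the left and double on the right, and S1-O8 is single on the left and double on the right. H8 travels from O8 to C5, and S1 lands on C6. As drawn, from left to right, this step is a syn addition of a sulfenic acid to an alkyne over five centres, giving the vinyl sulfoxide.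

Three things are open. Is there an intermediate on the way? How far has each bond come at the saddle point? Which partner hands over electrons?

I take the intermediate question now. The path runs in one stage. Next, the saddle point. The optimised structure has C5-H8 at 1.46 Å and C6-S1 at 2.32 Å and O8-H8 at 1.16 Å at the transition state. For scale, the reactant end has O8-H8 measuring 0.98 Å at the reactant end of the path, and the product end has C5-H8 measuring 1.10 Å at the product end of the path. The other new bond ends with C6-S1 measuring 1.81 Å.

Now I want a measure of progress. Bond orders are Wiberg bond orders in the IAO basis and charges are IAO charges, at B3LYP-D3(BJ)/def2-SVP. I take the three bonds one at a time. C5-H8 has covered 38% of the way to its product bond order at the transition state. C6-S1 has covered 49% of the way to its product bond order. O8-H8 has covered 32% of the way to its product bond order. Setting two of them side by side, C6-S1 is further along than O8-H8 at the transition state. The three forming and breaking bonds have made 40% of their change in bond order on average at the transition state. Where does that put the saddle point? The saddle point is early.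

What motion carries the step across? The saddle point has a single imaginary frequency of 884i cm-1. In that mode, C5-H8 makes up 56% of the stretching of the three forming and breaking bonds in the imaginary mode; O8-H8 makes up 43% of the stretching of the three forming and breaking bonds in the imaginary mode; C6-S1 makes up 1% of the stretching of the three forming and breaking bonds in the imaginary mode.

Now the electrons. Which way do they go? Partner B has given up 0.20 e of charge at the transition state, and partner A has taken up 0.20 e of charge at the transition state. At sulfur I compare S1 with a charge of 0.32 e at the reactant end of the path with S1 with a charge of 0.65 e at the transition state. On the orbital side, the gap from the HOMO of partner B to the LUMO of partner A at B3LYP-D3(BJ)/def2-SVP, 6.6 eV, is smaller than the gap from the HOMO of partner A to the LUMO of partner B at B3LYP-D3(BJ)/def2-SVP, 7.2 eV.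

Now the height of the climb. Barriers are counted from the complex of the two partners; unless something else is named they are given in electronic energy, in the gas phase, at ωB97M-V/def2-TZVP//B3LYP-D3(BJ)/def2-SVP. The calculation gives a barrier above the complex of the two partners, in electronic energy at ωB97M-V/def2-TZVP//B3LYP-D3(BJ)/def2-SVP in the gas phase that comes to 22.9 kcal/mol. What does it cost to bend each partner into shape? The electronic distortion energy of partner A at B3LYP-D3(BJ)/def2-SVP in the gas phase, 18.0 kcal/mol, and that of partner B, 18.6 kcal/mol, are about the same. And the pull between the two bent partners? Between them the calculation finds an electronic interaction energy of -30.3 kcal/mol between the two distorted partners at the transition state at B3LYP-D3(BJ)/def2-SVP in the gas phase. Where does the step end? It ends with a -22.0 kcal/mol reaction energy between the minima at the two ends of the path, in electronic energy at ωB97M-V/def2-TZVP//B3LYP-D3(BJ)/def2-SVP in the gas phase.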